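`CO[C:1](=[CH2:3])[C:7](=[OH+])/[CH:4]=[CH:2]/C`

One bond has to be made, C3-C2, and none has to break outright, in this step: `CO[C:1](=[CH2:3])[C:7](=[OH+])/[CH:4]=[CH:2]/C>>CO[C+:1]1[CH2:3][C@@H:2](C)[CH:4]=[C:7]1O`. C3-C2 forms between the methylene end and the carbon that bears the methyl group. C3-C1 drops to a single bond, C4-C2 drops to a single bond, the bond between C7 and its oxygen drops to a single bond, and C7-C4 rises to a double bond. The formal positive charge moves from the oxygen on C7 to C1, which keeps its methoxy group. The drawn product carries a five-membered carbon ring. The step drawn here, read from left to right, is a Nazarov cyclisation.

How high is the saddle point on the way there? And how many different numbers can honestly carry the name barrier for that one saddle point?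

To put a figure on it, the ground rules come in: the level is ωB97M-V/def2-TZVP//B3LYP-D3(BJ)/def2-SVP in the gas phase and the energies are given in electronic energy, unless something else is named; a barrier is counted from the reactant at its lowest located minimum. For this ring closure the calculation finds a barrier in electronic energy above the reactant at its lowest located minimum at ωB97M-V/def2-TZVP//B3LYP-D3(BJ)/def2-SVP in the gas phase that comes to 22.6 kcal/mol. That is the bare figure, and the other kinds of energy stand on the same saddle point.

The vibrations enter with a barrier in electronic energy with zero-point energy above the reactant at its lowest located minimum at ωB97M-V/def2-TZVP//B3LYP-D3(BJ)/def2-SVP in the gas phase that comes to 21.9 kcal/mol. Heat terms then bring a barrier in enthalpy above the reactant at its lowest located minimum at ωB97M-V/def2-TZVP//B3LYP-D3(BJ)/def2-SVP in the gas phase that comes to 21.5 kcal/mol. Next comes the quantity that a chemist ties to the rate of a step, the work that carrying a molecule up to the saddle point costs once heat and disorder are both counted. The free-energy entries begin with a barrier in free energy (harmonic, 1 atm) above the reactant at its lowest located minimum at ωB97M-V/def2-TZVP//B3LYP-D3(BJ)/def2-SVP in the gas phase that comes to 22.8 kcal/mol. Moving the standard state brings a barrier in free energy (harmonic, 1 M) above the reactant at its lowest located minimum at ωB97M-V/def2-TZVP//B3LYP-D3(BJ)/def2-SVP in the gas phase that comes to 22.8 kcal/mol. The low modes get another treatment in a barrier in free energy (low modes after Grimme, 1 atm) above the reactant at its lowest located minimum at ωB97M-V/def2-TZVP//B3LYP-D3(BJ)/def2-SVP in the gas phase that comes to 22.5 kcal/mol. The same treatment at the other standard state gives a barrier in free energy (low modes after Grimme, 1 M) above the reactant at its lowest located minimum at ωB97M-V/def2-TZVP//B3LYP-D3(BJ)/def2-SVP in the gas phase that comes to 22.5 kcal/mol.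

Now hold the structures still and change the method. Keeping the structures of the saddle point and of the minima on both sides as B3LYP-D3(BJ)/def2-SVP gave them, the barrier in electronic energy above the reactant at its lowest located minimum in the gas phase is 23.3 kcal/mol at B3LYP-D3(BJ)/def2-SVP, 22.2 kcal/mol at B3LYP-D3(BJ)/def2-TZVP, 20.6 kcal/mol at PBE0-D3(BJ)/def2-TZVP, 23.0 kcal/mol at ωB97X-D/def2-TZVP and 22.6 kcal/mol at ωB97M-V/def2-TZVP. Method by method, in electronic energy in the gas phase, the change from B3LYP-D3(BJ)/def2-SVP to B3LYP-D3(BJ)/def2-TZVP//B3LYP-D3(BJ)/def2-SVP lowers the barrier, counted from the reactant at its lowest located minimum, by 1.1 kcal/mol. Next, in electronic energy in the gas phase, the change from B3LYP-D3(BJ)/def2-SVP to PBE0-D3(BJ)/def2-TZVP//B3LYP-D3(BJ)/def2-SVP lowers the barrier, counted from the reactant at its lowest located minimum, by 2.7 kcal/mol. Then, in electronic energy in the gas phase, the change from B3LYP-D3(BJ)/def2-SVP to ωB97X-D/def2-TZVP//B3LYP-D3(BJ)/def2-SVP moves the barrier, counted from the reactant at its lowest located minimum, by 0.3 kcal/mol, which counts as about the same.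

The last thing to vary is the surrounding medium, with two models for each of two solvents. For the first solvent, going from the gas phase to a conductor-like polarizable continuum model of toluene at B3LYP-D3(BJ)/def2-SVP, in electronic energy, lowers the barrier, counted from the reactant at its lowest located minimum, by 2.2 kcal/mol. With its second model, going from the gas phase to the SMD (solvation model based on density) continuum model of toluene at B3LYP-D3(BJ)/def2-SVP, in electronic energy, lowers the barrier, counted from the reactant at its lowest located minimum, by 2.0 kcal/mol. For the other solvent, going from the gas phase to a conductor-like polarizable continuum model of acetonitrile at B3LYP-D3(BJ)/def2-SVP, in electronic energy, lowers the barrier, counted from the reactant at its lowest located minimum, by 3.9 kcal/mol. With its second model, going from the gas phase to the SMD (solvation model based on density) continuum model of acetonitrile at B3LYP-D3(BJ)/def2-SVP, in electronic energy, lowers the barrier, counted from the reactant at its lowest located minimum, by 4.3 kcal/mol.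

The step ends with a reaction energy in electronic energy between the minima at the two ends of the path at B3LYP-D3(BJ)/def2-SVP in the gas phase that comes to -24.0 kcal/mol. The step also shows a reaction energy in electronic energy between the minima at the two ends of the path at ωB97M-V/def2-TZVP//B3LYP-D3(BJ)/def2-SVP in the gas phase that comes to -27.1 kcal/mol.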